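Where on its path does the saddle point of the step `C[C:3]#[N+:5][C-:6](c1ccoc1)[CH:9]=[CH2:8]>>C[C:3]1=[N:5][C:6](c2ccoc2)=[CH:9][CH2:8]1` lie, how does that go with the reaction energy, and where does the step stand among its like?

One bond has to be made, C3-C8, and none of the bonds of the reactant has to be broken outright. The other changes are changes of order: C9-C8 drops to a single bond, C6-C9 rises to a double bond, and C3-N5, drawn triple on the left, is drawn double on the right. The step drawn here, read from left to right, is a 1,5-electrocyclisation of a C-vinyl nitrile ylide.

The reactant `[CH2:8]=[CH:9][C-:6]([N+:5]#[C:3]C)c1ccoc1` holds a chain of five atoms that runs C3, N5, C6, C9, C8. C3 carries a methyl group and is joined to N5 by the triple bond. N5 carries the formal positive charge and has no substituent of its own; its two neighbours are C3 and C6. C6 carries the formal negative charge, and beside N5 it bears two groups: a furan ring and the vinyl group made up of C9 and C8. The furan ring is attached through its beta carbon, the ring carbon one atom removed from the carbon next to oxygen. None of the furan bonds stands among those that change. C9 holds one hydrogen, and C8 is the methylene end of the chain, with two hydrogens and no other group.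

The product `C[C:3]1=[N:5][C:6](c2ccoc2)=[CH:9][CH2:8]1` has no formal charges. C3 is joined to C8, so a ring closes, and beside the furan ring the product holds a new five-membered ring of one nitrogen and four carbons. No hydrogen moves from one atom to another. Going round this ring, C3 keeps its methyl group and has a double bond to N5. C6-N5 is drawn single on both sides. C6 keeps the furan ring and has a double bond to C9, and C9 keeps its hydrogen. C8, now a methylene group in the ring, keeps both its hydrogens and is bonded to C3 and C9.

Counted from the minimum at the reactant end of the path, the energies are electronic, at B3LYP-D3(BJ)/def2-SVP in the gas phase; how far a bond has come is measured by the share made of its change in Wiberg bond order from end to end of the path. The step has a barrier of 11.3 kcal/mol and a reaction energy of -44.3 kcal/mol. The saddle point has C3-C8 at 2.44 Å (bond order 0.31). At the saddle point the forming bond has come 24% of its way; its class, 66 steps computed alike, has a median of 25%, with eight of ten from 24% to 25%: this step lies at the lower edge of that span, within a point of its end. Halved at the median of their reaction energies, -42.9 kcal/mol, these steps show a median of 24% at the saddle points of the more downhill half and of 25% in the other half: within a point of each other: in this class the two halves do not part; this step is of the more downhill half. Beside two other classes computed alike, from the most downhill on, each with its median reaction energy and the median of how far the bonds have come at its saddle points: this step's own class, 66 steps: -42.9 kcal/mol, 25%; 202 steps of the kind a 1,3-dipolar cycloaddition of an azimine to an alkene: -29.3 kcal/mol, 39%; 146 steps of the kind a 1,3-silyl shift of an allylsilane: +4.1 kcal/mol, 51%. A next step of this step's class has one point to allow for around the class's median: eight of ten or more of its steps keep within that. With the geometries unchanged, a better level, ωB97M-V/def2-TZVP, gives this step a reaction energy of -53.5 kcal/mol. At ωB97M-V/def2-TZVP the median reaction energy for this step's class would be about -51 kcal/mol in place of -42.9 kcal/mol.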